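How high is the barrier for this turn? I set that question aside for a moment and look at the drawing. `c1(ccc(cc1)C)-n1nc(-c2ccncc2)c(/C=[N:10]/[n:6]2[c:2](-[c:1]3[c:9]([N+:7]([O-])=[O:4])ccc[cH:8]3)[n:5]c3c(cccc3)c2=O)c1` I find a quinazolinone core: a benzene ring fused to a ring that holds N5, C2 and N6, with a carbonyl group on the carbon beside N6. N6 is bonded to N10, the imine nitrogen, and the imine carbon leads on to a pyrazole. That pyrazole carries a pyridine ring and a methylphenyl ring at its outer end. C2 is bonded to C1 of a second benzene ring, and this ring holds the nitro group, with N7 on C9. I take C2-C1 as the moving bond. The step is a biaryl-type turn through the plane. I keep that picture in mind and go looking for the numbers. Both geometries and energies were produced by the neural network potential OrbMol v2. I begin with the atoms around the bond. Next to the axis, N6 bears a nitrogen substituent, N5 is bare, C9 bears a nitro group and C8 bears a hydrogen.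

Now I list what the drawing leaves open. Which atom goes past which? How far does the bond turn at each point? Does the bond itself stretch? How near do the passing atoms come? Does the nitro group join in?

I take these in turn. At the saddle point N6 faces C8 and N5 faces C9. In the first minimum the twist about C2-C1 is about 55°, at the saddle point 1°, in the second minimum about 85°. At the saddle point the dihedral angle N6-C2-C1-C9 comes to 179°. C2-C1 goes from 1.49 Å through 1.50 Å at the saddle to 1.49 Å. Next I look at both passing spots. Where N6 passes C8, N10···H8 closes to 2.06 Å at the transition state. Where N5 passes C9, the nearest approach is N5···N7 at 2.50 Å. I check the nitro group last. A turn about C9-N7 comes with the motion. The potential approximates ωB97M-V in def2-TZVPD. With the shapes in hand, I come back to my opening question. Gas-phase electronic energy is meant, measured from the first minimum. I read off a 14.4 kcal/mol barrier. The path was followed from one starting conformer. The second minimum sits 2.0 kcal/mol above the first. I also note a return barrier of 12.4 kcal/mol. Only this passage was computed, not the one that brings N6 past C9.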